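`FC(F)(F)[C:6]#[N+:1][O-:5].CCN(C)[C:7]#[N:2]>>CCN(C)[c:7]1[o:5][n:1][c:6](C(F)(F)F)[n:2]1`

`[CH:6]#[N+:1][O-:5].CCN(C)[C:7]#[N:2]>>CCN(C)[c:7]1[o:5][n:1][cH:6][n:2]1`

As drawn, from left to right, either reaction is a 1,3-dipolar cycloaddition of a nitrile oxide to a cyano group.

A single group separates the two structures: C6 of the nitrile oxide carries a trifluoromethyl group in the trifluoromethyl member and a hydrogen atom in the hydrogen member. This group stands directly on a reacting atom, C6, which gains a new bond in the cycloaddition. The nitrile oxide in each case is the chain C6, N1, O5, drawn with a triple bond from C6 to N1, a formal positive charge on N1 and a formal negative charge on O5. The partner is one and the same molecule in both members: a cyanamide, in which the cyano carbon C7 is triple-bonded to N2 and attached to an amine nitrogen that bears one ethyl and one methyl group. Two bonds form in both reactions: C6-N2 joins the nitrile oxide carbon to the cyano nitrogen, and O5-C7 joins the oxygen to the cyano carbon. No bond breaks as drawn. C6-N1 drops to a double bond, and N2-C7 drops to a double bond. Each product is an oxadiazole, a ring of five atoms running O5, N1, C6, N2, C7, with the amine nitrogen attached at C7.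

The two barriers have the same kind of zero: the separated molecules; the geometries come from B3LYP-D3(BJ)/def2-SVP for both kinds of energy, the harmonic frequencies from the same level; two barriers that lie 1.0 kcal/mol or less apart count as too close to call; the numbers compared are barriers at B3LYP-D3(BJ)/def2-SVP in the gas phase; a zero-point-corrected energy holds the electronic energy and the zero-point energy of the harmonic vibrations. In electronic energy the barrier is 6.7 kcal/mol for the trifluoromethyl member and 9.5 kcal/mol for the hydrogen member, a gap of 2.8 kcal/mol with the trifluoromethyl member as the lower. In the zero-point-corrected energy, the trifluoromethyl member has a barrier of 7.0 kcal/mol and the hydrogen member one of 10.8 kcal/mol; the trifluoromethyl member's is the lower by 3.8 kcal/mol. The trifluoromethyl member's barrier moves by +0.3 kcal/mol from electronic energy to the zero-point-corrected energy, the hydrogen member's by +1.3 kcal/mol; the hydrogen member's barrier less the trifluoromethyl member's makes a gap of +2.8 kcal/mol before the change and of +3.8 kcal/mol after, a move of 1.0 kcal/mol. Over 60 counted pairs, made of 45 reactions of this class, a gap moves by 0.3 kcal/mol in the median where a barrier moves by 0.8 kcal/mol (sizes alone), and by 0.6 kcal/mol or less in eight pairs of ten; counted over the 44 pairs whose gap is called in electronic energy: the same order in the zero-point-corrected energy in 44, the other order in none, too close to call in none; this pair is among those counted. For a further pair of this class, carry the gap over from electronic energy to the zero-point-corrected energy unchanged and allow 0.6 kcal/mol, which covers eight cases of ten; a barrier by itself moves by 0.8 kcal/mol in the median, at least twice as far as a gap (0.3 kcal/mol); how true the harmonic treatment is lies outside these numbers. Here the gap moves by 1.0 kcal/mol, which is beyond the allowance of 0.6 kcal/mol; the trifluoromethyl member has the lower barrier in electronic energy and in the zero-point-corrected energy alike: the order holds.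

How often such an estimate holds was counted on some computed cases of the class; for further cases it may hold less often.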